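I take `CO[C:1](C)=[C:9]=O.COC(C[CH:2]=[O:6])OC>>COC(C[C@@H:2]1[C@@:1](C)(OC)[C:9](=O)[O:6]1)OC` and name the bonds. C1-C2 forms. C9-O6 forms. C1-C9 drops to a single bond, and C2-O6 drops to a single bond. I check the atoms next. C1 carries a methyl group and a methoxy group. C9 is double-bonded to C1 and to its own oxygen. C2 is the aldehyde carbon and O6 is its oxygen. The chain on C2 runs through a methylene to a carbon with two methoxy groups, and that chain stays untouched. The product, `COC(C[C@H]1OC(=O)[C@]1(C)OC)OC`, has a ring of four atoms. As drawn, from left to right, this step is a [2+2] cycloaddition of a ketene with a carbonyl compound to a beta-lactone.

I want one thing: how high is this step? Then I see that the question splits. Which kind of energy do I count in? From which starting point do I count? I settle the terms now: what follows is electronic energy at ωB97M-V/def2-TZVP on geometries from B3LYP-D3(BJ)/def2-SVP in the gas phase wherever nothing else is named, with each barrier counted from the separated molecules.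

The calculation gives the step a barrier in electronic energy above the separated molecules at ωB97M-V/def2-TZVP//B3LYP-D3(BJ)/def2-SVP in the gas phase that comes to 19.8 kcal/mol. That is my reference number. I move on to the zero-point energy, and the step carries a barrier in electronic energy with zero-point energy above the separated molecules at ωB97M-V/def2-TZVP//B3LYP-D3(BJ)/def2-SVP in the gas phase that comes to 20.8 kcal/mol. Enthalpy is the next kind, and here I note a barrier in enthalpy above the separated molecules at ωB97M-V/def2-TZVP//B3LYP-D3(BJ)/def2-SVP in the gas phase that comes to 20.3 kcal/mol. Now free energy: I write down a barrier in free energy (harmonic, 1 atm) above the separated molecules at ωB97M-V/def2-TZVP//B3LYP-D3(BJ)/def2-SVP in the gas phase that comes to 33.7 kcal/mol. Next I switch the treatment of the low modes, and I get a barrier in free energy (low modes after Grimme, 1 atm) above the separated molecules at ωB97M-V/def2-TZVP//B3LYP-D3(BJ)/def2-SVP in the gas phase that comes to 34.9 kcal/mol. One term remains. For a dissolved species, the standard state is the reference concentration at which its free energy is quoted. With that change I note a barrier in free energy (harmonic, 1 M) above the separated molecules at ωB97M-V/def2-TZVP//B3LYP-D3(BJ)/def2-SVP in the gas phase that comes to 31.8 kcal/mol. Both changes in place, I note a barrier in free energy (low modes after Grimme, 1 M) above the separated molecules at ωB97M-V/def2-TZVP//B3LYP-D3(BJ)/def2-SVP in the gas phase that comes to 33.0 kcal/mol.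

Now the starting point. The two partners also form a complex, and a count can start at that minimum. Computed from there, the step has a barrier in electronic energy above the complex of the two partners at ωB97M-V/def2-TZVP//B3LYP-D3(BJ)/def2-SVP in the gas phase that comes to 25.9 kcal/mol. I keep that start for free energy and take a barrier in free energy (harmonic, 1 atm) above the complex of the two partners at ωB97M-V/def2-TZVP//B3LYP-D3(BJ)/def2-SVP in the gas phase that comes to 27.8 kcal/mol. How far apart do the two zeros lie? Counted from the complex of the two partners the barrier in electronic energy at B3LYP-D3(BJ)/def2-SVP in the gas phase is 8.5 kcal/mol higher than counted from the separated molecules. Keep basis-set superposition in mind: with a double-zeta basis, partners that sit close use each other's basis functions, so the complex and the saddle point both come out a few kcal/mol too low relative to the separated molecules.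

Where does the step lead? The path has a reaction energy in electronic energy between the minima at the two ends of the path at B3LYP-D3(BJ)/def2-SVP in the gas phase that comes to -34.7 kcal/mol. The step has a reaction energy in electronic energy between the minima at the two ends of the path at ωB97M-V/def2-TZVP//B3LYP-D3(BJ)/def2-SVP in the gas phase that comes to -38.4 kcal/mol.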